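In the alkene `C/[CH:2]=[CH:3]\c1cc(F)cc(F)c1`, C3 bears a 3,5-difluorophenyl group and C2 a methyl group; in the alkene `C/[CH:2]=[CH:3]\CO`, C2 bears the same methyl group and C3 a hydroxymethyl group. Both alkenes meet the same dipole, `[CH2:9]=[S+:5][O-:7]`, with C9 at its carbon end, S5 in the middle and O7 at its oxygen end. For the 3,5-difluorophenyl member the whole reaction is drawn as `[CH2:9]=[S+:5][O-:7].C/[CH:2]=[CH:3]\c1cc(F)cc(F)c1>>C[C@@H:2]1[O:7][S:5][CH2:9][C@@H:3]1c1cc(F)cc(F)c1`. Two bonds form, C9-C3 and O7-C2, and the atoms C2, O7, S5, C9 and C3 close into a ring of five atoms. C3-C2 drops to a single bond, and so does C9-S5. The one change between the two reactions stands directly on C3, an atom of a new bond, and next to C2, an atom of the other new bond. What does it do to the barrier? How long is the new bond at C3 at the transition state of each member, and how long is the new bond at C2? What charge sits on the reacting atoms?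

The energies here rest on one convention: the level is ωB97M-V/def2-TZVP//B3LYP-D3(BJ)/def2-SVP in the gas phase, the energies are given in electronic energy and a barrier is counted from the separated molecules, unless something else is named. The members are compared by their exo transition states, and the endo ones are left out. For the pair at hand, from the hydroxymethyl member to the 3,5-difluorophenyl member the barrier in electronic energy above the separated molecules at ωB97M-V/def2-TZVP//B3LYP-D3(BJ)/def2-SVP in the gas phase goes up by 1.8 kcal/mol, from 18.1 kcal/mol to 19.9 kcal/mol. The method used for the geometries supplies a second pair of barriers: the barrier in electronic energy above the separated molecules at B3LYP-D3(BJ)/def2-SVP in the gas phase for the hydroxymethyl member, 8.5 kcal/mol, and that for the 3,5-difluorophenyl member, 8.9 kcal/mol, are about the same.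

For the transition states, charges are IAO charges and bond orders are Wiberg bond orders in the IAO basis, at B3LYP-D3(BJ)/def2-SVP. As to position on the path, the transition state is early in both members. The question goes to the carbon that carries the changed group. In the optimised structures, C9-C3 at the transition state of the hydroxymethyl member, 2.19 Å, is shorter than that bond at the transition state of the 3,5-difluorophenyl member, 2.23 Å. On the neighbouring carbon, the one with the methyl group, O7-C2 at the transition state of the 3,5-difluorophenyl member, 2.15 Å, is shorter than that bond at the transition state of the hydroxymethyl member, 2.28 Å. How far has each new bond come in the 3,5-difluorophenyl member? At the transition state of the 3,5-difluorophenyl member, C9-C3 and O7-C2 are about equally far along. Charges complete the view of the reacting atoms. O7 carries -0.71 e on O7 at the transition state of the 3,5-difluorophenyl member and -0.73 e on O7 at the transition state of the hydroxymethyl member. On C2, the charge on C2 at the transition state of the 3,5-difluorophenyl member, -0.02 e, is more positive than that at the transition state of the hydroxymethyl member, -0.05 e. The two members are about the same in the charge on C9 and the charge on C3, all at the transition state. At the end of the step, the reaction energy in electronic energy between the separate, relaxed molecules of the two sides at ωB97M-V/def2-TZVP//B3LYP-D3(BJ)/def2-SVP in the gas phase for the hydroxymethyl member, -39.5 kcal/mol, is lower than that for the 3,5-difluorophenyl member, -38.2 kcal/mol. Does the O7-C2 distance go along with the barrier here?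

In this pair the lower barrier in electronic energy above the separated molecules at ωB97M-V/def2-TZVP//B3LYP-D3(BJ)/def2-SVP in the gas phase goes with the longer O7-C2 distance at the transition state.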